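`C[Si](C)(C)[N:8]=[N+:1]=[N-:9].OC[C:4]#[CH:7]`

Look at the ring in which the bonds change: at the saddle point the reacting atoms N8, N1, N9, C4 and C7 form a ring of five atoms. Where do these atoms come from? Three of them are the nitrogen chain of the azide `C[Si](C)(C)[N:8]=[N+:1]=[N-:9]`, in which N8 carries the trimethylsilyl group, N1 stands in the middle with the positive formal charge, and N9 is the terminal atom with the negative one. The other two are the carbons of the triple bond in the alkyne `[CH:7]#[C:4]CO`: C4 bears the hydroxymethyl group, C7 bears a hydrogen.

With labels the step is `C[Si](C)(C)[N:8]=[N+:1]=[N-:9].OC[C:4]#[CH:7]>>C[Si](C)(C)[n:8]1[n:1][n:9][c:4](CO)[cH:7]1`. What has to happen? Two bonds form: N8-C7 forms, and N9-C4 forms. You can read the placement of the groups off the product `C[Si](C)(C)[n:8]1[cH:7][c:4](CO)[n:9][n:1]1`: the silyl group stays on N8, which is now joined to C7, and the hydroxymethyl group stays on C4, which is now joined to N9.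

The saddle point and the minima on both sides of it were optimised at B3LYP-D3(BJ)/def2-SVP; each other level here is a single point on those geometries. That leaves you with questions. How high is the barrier of this step? And what does the number do when you keep the geometries and go to another level?

You need a convention for the energies, and here it is: what follows is electronic energy at B3LYP-D3(BJ)/def2-SVP in the gas phase wherever nothing else is named, with each barrier counted from the separated molecules.

Take the shifts to begin with, and start with the other basis set under the same functional. Here, in electronic energy in the gas phase, the change from B3LYP-D3(BJ)/def2-SVP to B3LYP-D3(BJ)/def2-TZVP//B3LYP-D3(BJ)/def2-SVP raises the barrier, counted from the separated molecules, by 4.4 kcal/mol. Then go back to the geometry's own basis set and take the other functional. For that move, in electronic energy in the gas phase, the change from B3LYP-D3(BJ)/def2-SVP to ωB97X-D/def2-SVP//B3LYP-D3(BJ)/def2-SVP raises the barrier, counted from the separated molecules, by 4.3 kcal/mol.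

Now for the barriers themselves, in the same order of levels: on the geometries optimised at B3LYP-D3(BJ)/def2-SVP, the saddle point's and those of the minima on both sides, the barrier in electronic energy above the separated molecules in the gas phase comes to 13.7 kcal/mol at B3LYP-D3(BJ)/def2-SVP, 18.2 kcal/mol at B3LYP-D3(BJ)/def2-TZVP and 18.0 kcal/mol at ωB97X-D/def2-SVP.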